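`Fc1cccc([C:5]#[N+:7][O-:1])c1.CCO[C:4]#[CH:3]>>CCO[c:4]1[c:5](-c2cccc(F)c2)[n:7][o:1][cH:3]1`

`Fc1cccc([C:5]#[N+:7][O-:1])c1.FC(F)(F)[C:4]#[CH:3]>>Fc1cccc(-[c:5]2[n:7][o:1][cH:3][c:4]2C(F)(F)F)c1`

Read from left to right, both reactions drawn here are of one class: each is a 1,3-dipolar cycloaddition of a nitrile oxide to an alkyne.

The single change between the two structures is the group on C4 of the alkyne: the ethoxy member has an ethoxy group there, joined through its oxygen, and the trifluoromethyl member has a trifluoromethyl group, joined through its carbon. In each member the alkyne is terminal: C4 and C3 share a triple bond, and C3 carries one hydrogen. The partner in both reactions is one and the same nitrile oxide, a chain of C5, N7 and O1 with a triple bond between C5 and N7, a formal positive charge on N7 and a formal negative charge on O1. C5 carries a benzene ring with a fluorine in the meta position. Two new bonds form, C5-C4 and O1-C3, and no bond breaks as drawn. C5-N7 and C4-C3, each drawn as a triple bond in the starting molecules, become bonds of a new ring. That ring has five atoms, running C5, C4, C3, O1, N7 and back to C5, and the product carries no formal charges. The changed group sits directly on C4, an atom that gains a bond; the fluorine sits further off, on the benzene ring. Each product has the fluorinated benzene ring on C5, hydrogen on C3, and the member's own group on C4.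

Both kinds of energy rest on the geometries computed at B3LYP-D3(BJ)/def2-SVP, and the harmonic frequencies are computed there too; the two barriers have the same kind of zero: the separated molecules; no lower barrier is named where the two lie within 1.0 kcal/mol; the level and the medium stay the same throughout: B3LYP-D3(BJ)/def2-SVP, in the gas phase; for the free energies every molecule counts as an ideal gas at 1 atm and 298.15 K; at the saddle point the two molecules move as one: of two molecules' translation and rotation only one molecule's is left, and the free energy counts that loss where the electronic energy does not.

For the ethoxy member the barrier in electronic energy is 11.2 kcal/mol, for the trifluoromethyl member it is 7.2 kcal/mol; the trifluoromethyl member's is the lower by 4.0 kcal/mol.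

In free energy one finds a barrier of 23.9 kcal/mol for the ethoxy member and of 19.1 kcal/mol for the trifluoromethyl member, a gap of 4.8 kcal/mol with the trifluoromethyl member as the lower.

The change from electronic energy to free energy moves the ethoxy member's barrier by +12.7 kcal/mol and the trifluoromethyl member's by +11.9 kcal/mol; taken as the trifluoromethyl member's barrier less the ethoxy member's, the gap is -4.0 kcal/mol in electronic energy and -4.8 kcal/mol in free energy, a move of 0.8 kcal/mol.

With 182 pairs of 139 reactions of this class counted, barriers move by 12.2 kcal/mol in the median, gaps by 0.6 kcal/mol, each taken without its sign; in eight of ten pairs the gap moves by 1.2 kcal/mol at most; of the 99 pairs whose gap is called in electronic energy, the order in free energy is the same in 81, the reverse in 1 and too close to call in 17; this pair is among those counted.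

When a further pair of the class is taken up, the gap in electronic energy stands for the gap in free energy, give or take 1.2 kcal/mol in eight cases of ten; a barrier by itself moves by 12.2 kcal/mol in the median, at least twice as far as a gap (0.6 kcal/mol); how true the harmonic treatment is lies outside these numbers.

The gap of this pair moves by 0.8 kcal/mol, which lies within the 1.2 kcal/mol that covers eight cases of ten; the pair's order holds: the trifluoromethyl member has the lower barrier in electronic energy and in free energy.

How often such an estimate holds was counted on some computed cases of the class; for further cases it may hold less often.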